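Exam question: follow the step `C[CH2:4][S:5][S@@:1](c1ccc(Br)cc1)=[O:3]>>C[CH:4]=[S:5].Brc1ccc([S:1][OH:3])cc1` from reactant to products, name the bonds that change, and state where the transition state lies and how high the barrier is.

The reactant is `C[CH2:4][S:5][S@@:1](c1ccc(Br)cc1)=[O:3]`. S1 carries three groups as drawn: the bromophenyl ring, with bromine para to S1; the oxygen O3, joined by a double bond; and the sulfur S5. S5 has a second neighbour, C4, the methylene carbon of an ethyl group. Besides S5, C4 holds a methyl group and two hydrogens, and one of these is named H4. O3 bears no hydrogen in the reactant. Read along the chain, C4 is joined to S5, S5 to S1 and S1 to O3, so C4 and O3 are its two ends.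

The products are `C[CH:4]=[S:5]` and `[OH:3][S:1]c1ccc(Br)cc1`. In the thiocarbonyl compound, C4 keeps its methyl group and is double-bonded to S5. In the sulfenic acid, S1 keeps the ring and O3 holds the former H4. Three bonds are drawn as forming or breaking: H4-O3 forms, while H4-C4 and S5-S1 break. C4-S5 rises to a double bond, and S1-O3 drops to a single bond. S5-S1 is the only link between the two parts, so the molecule comes apart in two.

The step drawn here, read from left to right, is a syn elimination of a thiosulfinate over five centres, giving a thiocarbonyl compound and a sulfenic acid.

Energies and bond orders come next, and two conventions go with them. Unless the sentence names something else, read every energy as electronic energy at B3LYP-D3(BJ)/def2-SVP in the gas phase and every barrier as measured from the minimum at the reactant end of the path. Further, by bond order is meant the Wiberg bond order in the IAO basis, by charge the IAO charge.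

Look at H4-O3, H4-C4 and S5-S1 on the way up. 26% of the way along the stretch of the path in which the bonds change, the electronic energy at B3LYP-D3(BJ)/def2-SVP in the gas phase lies 8.1 kcal/mol above the minimum at the reactant end of the path; H4-O3 measures 1.72 Å (bond order 0.10), H4-C4 measures 1.12 Å (0.83), S5-S1 measures 2.51 Å (0.60).

Where does the transition state lie? The transition state is reached at 50% of the stretch of the path in which the bonds change.

How high is the barrier? The calculation gives a 17.7 kcal/mol barrier at B3LYP-D3(BJ)/def2-SVP in the gas phase, in electronic energy, above the minimum at the reactant end of the path. Right beside it stands a 29.6 kcal/mol barrier at ωB97M-V/def2-TZVP//B3LYP-D3(BJ)/def2-SVP in the gas phase, in electronic energy, above the minimum at the reactant end of the path.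

What lengths and bond orders do H4-O3, H4-C4 and S5-S1 have at the transition state? 50% of the way along the stretch of the path in which the bonds change, the electronic energy at B3LYP-D3(BJ)/def2-SVP in the gas phase lies 17.7 kcal/mol above the minimum at the reactant end of the path; H4-O3 measures 1.23 Å (bond order 0.45), H4-C4 measures 1.38 Å (0.43), S5-S1 measures 2.62 Å (0.38).

Is this transition state early, central or late? Early or late is judged here by the bond orders: on average the three forming and breaking bonds have come 54% of their way at the transition state (early under 40%, late over 60%), which makes it central; the place on the way, in per cent of the stretch, is a second measure. The path has a single stage.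

Now look at the same three bonds on the way down, with the former H4 on O3 and S5 parted from S1. 98% of the way along the stretch of the path in which the bonds change, the electronic energy at B3LYP-D3(BJ)/def2-SVP in the gas phase lies 8.9 kcal/mol above the minimum at the reactant end of the path; H4-O3 measures 0.99 Å (bond order 0.80), H4-C4 measures 2.01 Å (0.06), S5-S1 measures 2.97 Å (0.10).

From the point at 98% of that stretch the energy has 7.1 kcal/mol yet to fall to the minimum at the product end of the path. The step as a whole has a 1.8 kcal/mol reaction energy at B3LYP-D3(BJ)/def2-SVP in the gas phase, in electronic energy, between the minima at the two ends of the path. The def2-SVP basis is too small for the bonds of oxidised sulfur. On the same geometries the more reliable ωB97M-V/def2-TZVP gives this step a reaction energy of +10.9 kcal/mol.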